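The bonds to be made and broken are named by the atom labels of the reaction as drawn: `CC(=O)O[C:3](/[CH:4]=[CH:9]/CCC[CH:8]=[CH2:5])=[CH2:1]>>CC(=O)O[C:3]1=[CH:4][C@H:9]2CCC[C@H:8]2[CH2:5][CH2:1]1`. As drawn, from left to right, this step is an intramolecular Diels-Alder reaction. C9-C8 and C1-C5 are the two new bonds on the product side. The reactant is a single open-chain molecule with three carbon-carbon double bonds. Two of them are joined through the C4-C3 single bond: C3-C1 ends in a methylene carbon, C1, and C9-C4 is drawn trans. The third, C8-C5, also ends in a methylene carbon, C5, and stands at the far end of a tether of three methylene groups that links C8 to C9. The reacting atoms differ in what they carry: C3 bears the acetoxy group, while C4, C9 and C8 each bear one hydrogen, and C9 and C8 each bear one end of the tether as well. On the product side, C3-C1 drops to a single bond, C9-C4 drops to a single bond and C8-C5 drops to a single bond, while C4-C3 rises to a double bond. The product is a bicyclic molecule: a six-membered ring of C3, C4, C9, C8, C5 and C1 shares C9-C8 with a five-membered ring closed by the tether. C9 and C8 are drawn as stereocentres, and at the saddle point the ring fusion is cis. In this class one molecule becomes another; a reaction energy here is the product side's energy less the reactant side's, taken between the reactant and the product, each at its lowest located minimum; everything here is at B3LYP-D3(BJ)/def2-SVP in the gas phase, the geometries and harmonic frequencies too. This step has an electronic reaction energy of -37.4 kcal/mol; with zero-point energy it stands at -33.1 kcal/mol: a correction of +4.3 kcal/mol. Zero-point energy is what vibrations hold even at absolute zero; the number of molecules stays the same, so no free motion is traded for vibration: the correction comes from vibrations that have grown stiffer or softer. Class aside, over 14,077 computed steps in which one molecule becomes another, none larger than 26 non-hydrogen atoms, around a median of 0.0 kcal/mol, four in five of the corrections lie from -0.9 kcal/mol to +1.8 kcal/mol; for any such step of a class not counted here the electronic reaction energy stands as the estimate; margin 1.8 kcal/mol. In this one class 360 steps are counted: median correction +4.1 kcal/mol, four fifths of them between +3.6 kcal/mol and +4.6 kcal/mol; this step's own correction lies inside that range. For a further step of the class: add 4.1 kcal/mol to its electronic reaction energy to obtain the one with zero-point energy; margin 0.5 kcal/mol, as far as that range reaches from the median; neither margin says how accurate a reaction energy is at this level: each measures the spread of the correction. This step by the coarser rule: -37.4 kcal/mol unchanged, against -33.1 kcal/mol from the calculation, a gap of 4.3 kcal/mol, outside that rule's margin of 1.8 kcal/mol. By the class's rule the estimate is -37.4 kcal/mol plus 4.1 kcal/mol, or -33.3 kcal/mol: a gap of 0.2 kcal/mol to the computed -33.1 kcal/mol, inside that rule's margin of 0.5 kcal/mol; here the class's rule comes nearer.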